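`C[C:3]1=[C:9](c2ccccc2)[C@@H:7]2CC[C@H:4]1[C:6]2=[O:2]>>C[C:3]1=[CH:4]CC[CH:7]=[C:9]1c1ccccc1.[C-:6]#[O+:2]`

`C[C:3]1=[C:9](C=O)[C@H:7]2CC[C@@H:4]1[C:6]2=[O:2]>>C[C:3]1=[CH:4]CC[CH:7]=[C:9]1C=O.[C-:6]#[O+:2]`

As drawn, from left to right, either reaction is a cheletropic loss of carbon monoxide from a cyclic ketone to a diene.

The single change between the two structures stands on C9: the phenyl member carries a phenyl ring on that atom, the formyl member a formyl group, an aldehyde carbon with its own oxygen. The connectivity of the two reactants is otherwise alike. Each is a bridged bicyclic ketone built on a six-membered carbon ring. Within that ring, C9-C3 is drawn as the double bond, and C3 bears a methyl group. C3 is bonded to the bridgehead C4 and C9 to the bridgehead C7, and two methylene carbons link C4 and C7 on the far side of the ring. The carbonyl carbon C6, double-bonded to O2, spans C4 and C7 as a one-carbon bridge. In both reactions, two bonds break, C7-C6 and C4-C6, and none forms. C7-C9 rises to a double bond, C3-C4 rises to a double bond, C6-O2 rises to a triple bond, and C9-C3 drops to a single bond. The varied group therefore stands on an atom that keeps all its neighbours, directly next to C7, which loses its bond to C6. C9 is also an end of two bonds that change from single to double or the reverse. The products are carbon monoxide, made of C6 and O2, and a cyclohexadiene bearing the methyl group on C3 and the varied group on C9.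

The zero of both barriers is the reactant at its lowest located minimum; the barriers are given in electronic energy, in the gas phase; one set of geometries, from B3LYP-D3(BJ)/def2-SVP, serves both levels; gaps of 1.0 kcal/mol or less are left uncalled. At B3LYP-D3(BJ)/def2-SVP the calculation gives 36.6 kcal/mol for the phenyl member and 34.3 kcal/mol for the formyl member: the two lie 2.3 kcal/mol apart, and the formyl member has the lower barrier. The barriers at ωB97M-V/def2-TZVP are 39.6 kcal/mol for the phenyl member and 38.0 kcal/mol for the formyl member; the formyl member's is the lower by 1.6 kcal/mol. Going from B3LYP-D3(BJ)/def2-SVP to ωB97M-V/def2-TZVP, the barrier of the phenyl member moves by +3.0 kcal/mol, that of the formyl member by +3.7 kcal/mol; the gap, the formyl member's barrier less the phenyl member's, goes from -2.3 kcal/mol to -1.6 kcal/mol: a move of 0.7 kcal/mol. Taking the counted pairs of the class together, 320 pairs of 264 reactions, a single barrier moves by a median of 2.5 kcal/mol, the gap of a pair by a median of 0.4 kcal/mol, signs left aside; eight of ten gaps stay within 0.8 kcal/mol; the order that is called at B3LYP-D3(BJ)/def2-SVP, in 131 pairs, stands at ωB97M-V/def2-TZVP in 107, is turned round in none and is too close to call in 24; the count takes in this pair too. Turning to a further pair of the class, the gap at ωB97M-V/def2-TZVP is estimated as the gap at B3LYP-D3(BJ)/def2-SVP, plus or minus 0.8 kcal/mol in eight cases of ten; against a gap's 0.4 kcal/mol, a barrier's own median move is 2.5 kcal/mol: twice as much or more; the 0.8 kcal/mol comes from the spread of the gaps' moves and says nothing of the error of either level. The gap of this pair moves by 0.7 kcal/mol, which lies within the 0.8 kcal/mol that covers eight cases of ten; the order of the two holds, with the formyl member the lower at B3LYP-D3(BJ)/def2-SVP as at ωB97M-V/def2-TZVP.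

How often such an estimate holds was counted on some computed cases of the class; for further cases it may hold less often.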